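The one bond that has to break in `N#C[C:3]1(C#N)[CH2:8][N:2]1c1ccc(C2CC2)cc1>>N#C[C-:3](C#N)[N+:2](c1ccc(C2CC2)cc1)=[CH2:8]` is C3-C8, and the drawing marks no bond forming between atoms that were apart. On the right-hand side N2-C8 rises to a double bond, while N2 and C3 stay joined. N2 now bears a positive formal charge and C3 a negative one. The ring that opens is three-membered, with one nitrogen and two carbons. Both cyano groups sit on C3 on each side of the arrow. C8 is a methylene carbon, and N2 carries a phenyl ring bearing a cyclopropyl group. The step drawn here, read from left to right, is a ring opening of an aziridine to an azomethine ylide.

In what follows, by bond order is meant the Wiberg bond order in the IAO basis, by charge the IAO charge, at B3LYP-D3(BJ)/def2-SVP. Several questions are open from the drawing alone. How far has C3-C8 stretched by the transition state? How much double-bond character has N2-C8 gained there? Does the negative charge drawn on C3 already show at that point, and what happens at C8? How high is the barrier, and where does the step end?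

The optimised structures have C3-C8 at 1.52 Å at the reactant end of the path and C3-C8 at 1.99 Å at the transition state. Read by bond order, the saddle point has C3-C8 with a bond order of 0.52 and N2-C8 with a bond order of 1.23. C3-C8 has covered 57% of the way to its product bond order. As for its place on the path, the transition state is central, and along the path the bonds change in one stage.

Now the charges, taken atom by atom at the two ends of the stretch just described. For C3, the atom that ends up with the negative formal charge, the calculation sets a charge of 0.05 e on C3 at the reactant end of the path beside a charge of -0.04 e on C3 at the transition state. The methylene carbon C8 shows a charge of -0.12 e on C8 at the reactant end of the path beside a charge of -0.10 e on C8 at the transition state.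

That leaves the energy of the step. Energies are given in electronic energy at ωB97M-V/def2-TZVP//B3LYP-D3(BJ)/def2-SVP in the gas phase, unless something else is named, and a barrier is counted from the reactant at its lowest located minimum. Passage through the transition state carries a 32.0 kcal/mol barrier in electronic energy above the reactant at its lowest located minimum at ωB97M-V/def2-TZVP//B3LYP-D3(BJ)/def2-SVP in the gas phase. For the place where the step ends, the calculation has a 5.7 kcal/mol reaction energy in electronic energy between the separate, relaxed molecules of the two sides at ωB97M-V/def2-TZVP//B3LYP-D3(BJ)/def2-SVP in the gas phase.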